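How high is the barrier of this step, and how far does the number differ from one level of theory to another?

Let us start with the drawing, since everything else hangs on it: `Clc1ccc([N:3]=[N+:6]=[N-:5])cc1.C[C:4]#[C:9]C1OCCO1>>C[c:4]1[n:5][n:6][n:3](-c2ccc(Cl)cc2)[c:9]1C1OCCO1`. On the azide, N3 carries a benzene ring with a chlorine atom para to the azide group, N6 in the middle bears the formal plus charge, and N5 at the end bears the formal minus charge. On the triple bond, C4 carries a methyl group. Its partner C9 carries a saturated five-membered ring with two oxygen atoms, attached through the ring carbon that lies between those oxygens. The two new bonds are N3-C9 and N5-C4, so the aryl-bearing nitrogen ends up on the carbon with the oxygen ring, and the terminal nitrogen on the carbon with the methyl group. The product holds a new five-membered ring of three nitrogens and two carbons.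

The step drawn here, read from left to right, is a 1,3-dipolar cycloaddition of an azide to an alkyne.

The saddle point and the minima on both sides were optimised at B3LYP-D3(BJ)/def2-SVP in gas phase, and each further level is a single point on those structures. So we have three questions. How high is the barrier where the structures were found? What do the other two levels give for it? Which way does each shift go, and by how much?

Unless the sentence names something else, read every energy as electronic energy at B3LYP-D3(BJ)/def2-SVP in the gas phase and every barrier as measured from the complex of the two partners.

For the step as drawn, the calculation gives a barrier that comes to 18.5 kcal/mol in electronic energy above the complex of the two partners at B3LYP-D3(BJ)/def2-SVP in the gas phase. The whole path carries a -66.0 kcal/mol reaction energy in electronic energy between the minima at the two ends of the path at B3LYP-D3(BJ)/def2-SVP in the gas phase.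

Now we leave the structures untouched and take the next level, B3LYP/6-31G(d). The saddle point here has a barrier that comes to 19.6 kcal/mol in electronic energy above the complex of the two partners at B3LYP/6-31G(d)//B3LYP-D3(BJ)/def2-SVP in the gas phase. The path carries a -63.0 kcal/mol reaction energy in electronic energy between the minima at the two ends of the path at B3LYP/6-31G(d)//B3LYP-D3(BJ)/def2-SVP in the gas phase. In electronic energy in the gas phase, the change from B3LYP-D3(BJ)/def2-SVP to B3LYP/6-31G(d)//B3LYP-D3(BJ)/def2-SVP raises the barrier, counted from the complex of the two partners, by 1.1 kcal/mol.

The remaining level, ωB97M-V/def2-TZVP, brings another functional and another basis set to the same structures. Here the step shows a barrier that comes to 22.7 kcal/mol in electronic energy above the complex of the two partners at ωB97M-V/def2-TZVP//B3LYP-D3(BJ)/def2-SVP in the gas phase. For the path as a whole, the calculation has a -68.2 kcal/mol reaction energy in electronic energy between the minima at the two ends of the path at ωB97M-V/def2-TZVP//B3LYP-D3(BJ)/def2-SVP in the gas phase. In electronic energy in the gas phase, the change from B3LYP-D3(BJ)/def2-SVP to ωB97M-V/def2-TZVP//B3LYP-D3(BJ)/def2-SVP raises the barrier, counted from the complex of the two partners, by 4.2 kcal/mol.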